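Which bonds change in the step `O=[C:5](O)[NH2:9].C[C:1](N)=[CH2:4]>>C[C:1](N)([CH2:4][C:5](=O)O)[NH2:9]`, and how high is its barrier? The ring of the reacting atoms at the saddle point has four atoms: C1, C4, C5 and N9. A carbon-carbon bond forms, a carbon-nitrogen bond forms, a carbon-nitrogen bond breaks and a carbon-carbon double bond becomes a single bond: this pattern the step shares with the other members of its class, steps that start from two molecules, all from a public data set, all recomputed at one level. The sorting looks at the changing bonds and at which of them share an atom, at nothing beyond in the molecules; the members hold up to 10 non-hydrogen atoms. One molecule is carbamic acid, `[NH2:9][C:5](=O)O`: its carbonyl carbon C5 bears a doubly bonded oxygen, a hydroxyl group and the amino nitrogen N9, which carries two hydrogens. The other molecule, `[CH2:4]=[C:1](C)N`, has a carbon-carbon double bond between C1 and the methylene end C4. C4 carries two hydrogens, and C1 bears a methyl group and an amino group of its own. The two nitrogens thus start on different molecules. In the step, C5-N9 breaks, and the nitrogen N9 goes over to C1, where C1-N9 forms. C4-C5 forms and joins the methylene end to the carbonyl carbon, while C1-C4 drops to a single bond. In the product, `C[C:1](N)([NH2:9])[CH2:4][C:5](=O)O`, C1 bears two amino groups, and C5 is the carbon of a carboxylic acid group standing on C4. Both barriers count from the separated molecules, at B3LYP-D3(BJ)/def2-SVP in the gas phase, with geometries and harmonic frequencies of that level; in this class two molecules meet at the saddle point. The zero-point energy is the vibrational energy left at absolute zero; the saddle point's share less the starting point's is added to the electronic barrier. This step's barrier goes from 37.0 kcal/mol in electronic energy to 38.6 kcal/mol with zero-point energy: by +1.6 kcal/mol. 210 steps of the class are counted: their median correction is +1.1 kcal/mol, and four of five run from +0.3 kcal/mol to +1.9 kcal/mol; this step's correction lies inside that range. For a further step of the class: its electronic barrier plus 1.1 kcal/mol, margin 0.8 kcal/mol: enough in at least four of five counted steps. Applied here the rule yields 38.1 kcal/mol, the calculation 38.6 kcal/mol; that leaves 0.5 kcal/mol, which is inside the margin.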